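For the step `C/[N:7]=[N+:8](\C)[N-:2]C.FC(F)[C:5]#[CH:1]>>C[N:7]1[N:8](C)[N:2](C)[C:5](C(F)F)=[CH:1]1`, what does the transition state look like, how high is the barrier, and how does a forecast made from the structures alone stand against the calculation?

The forecaster mistakenly pictured a strongly polarised dipole, with N2 as its negative end and N7 as its double-bonded end; that is only one resonance form, and the two ends are alike and share the negative charge. From that mistaken picture it reasoned that N2 should be the more nucleophilic terminus. It reasoned that N2-C5 should therefore be the shorter and more advanced bond at the transition state, while N7-C1 should trail it. The forecaster argued that the difluoromethyl group should lower the orbitals of the alkyne. It thought that the occupied orbital of the dipole would then interact well with them. The forecaster reasoned that the large driving force of forming the product ring should place the transition state early. It expected that driving force and the activated alkyne to hold the barrier down.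

Now the structures as drawn. Partner A is `C/[N:7]=[N+:8](\C)[N-:2]C`, which bears N2, N7 and N8, and partner B is `[CH:1]#[C:5]C(F)F`, which bears C1 and C5. Read along the chain of partner A, the atoms run N7, N8, N2, and each of these three nitrogens bears one methyl group. N7 is double-bonded to N8. N8 carries the formal positive charge, and N2 carries the formal negative charge. In partner B, C1 is the terminal carbon of the triple bond and bears hydrogen, while C5 bears the difluoromethyl group. As drawn, from left to right, this step is a 1,3-dipolar cycloaddition of an azimine to an alkyne. The drawn product joins N7 to C1 and N2 to C5, so a ring of five atoms closes. That ring is the one in `C[N:7]1[CH:1]=[C:5](C(F)F)[N:2](C)[N:8]1C`. N7-C1 and N2-C5 are the new bonds, and N7-N8 drops to a single bond. C1-C5, a triple bond in partner B, is a double bond in the product.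

The search along the path leads to a saddle point with a single imaginary frequency of 315i cm-1. The path runs in one stage. The optimised structure has N7-C1 at 2.04 Å at the transition state. The forecast of 2.30 Å for N7-C1 came out 0.26 Å too long. The other forming bond comes out with N2-C5 at 2.30 Å. The forecast of 2.15 Å for N2-C5 came out 0.15 Å too short, which counts as a hit. For scale, the same two bonds come to N7-C1 at 1.40 Å at the product end of the path and N2-C5 at 1.43 Å. The motion across the saddle point is shared between the forming bonds. N7-C1 makes up 67% of the stretching of the two forming bonds in the imaginary mode, and N2-C5 makes up 33% of the stretching of the two forming bonds in the imaginary mode.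

How far have the bonds come at this point? By bond order is meant the Wiberg bond order in the IAO basis, by charge the IAO charge, at B3LYP-D3(BJ)/def2-SVP. The forming bonds show an N7-C1 bond order of 0.38 at the transition state and an N2-C5 bond order of 0.26. The bonds already present in the partners stand at a C1-C5 bond order of 2.47, an N7-N8 bond order of 1.29 and an N8-N2 bond order of 1.36. N7-C1 stands at 33% of its change in bond order, and N2-C5 stands at 24% of its change in bond order. The forecast that N2-C5 would be the shorter and more advanced bond does not hold: N7-C1 leads on both counts. On average the two forming bonds stand at 29% of their change in bond order. The blind forecast that the transition state would be early holds: the transition state is early.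

The energies remain. Unless something else is named, an energy here is an electronic energy with zero-point energy at M06-2X/def2-TZVP on geometries from B3LYP-D3(BJ)/def2-SVP in the gas phase, and a barrier is counted from the separated molecules. The calculation puts the overall balance of the step at a -52.3 kcal/mol reaction energy in electronic energy with zero-point energy between the separate, relaxed molecules of the two sides at M06-2X/def2-TZVP//B3LYP-D3(BJ)/def2-SVP in the gas phase. The climb to the saddle point can be split into what the partners pay for their change of shape and what they regain from each other. On the cost side, the electronic distortion energy of partner B at B3LYP-D3(BJ)/def2-SVP in the gas phase, 10.4 kcal/mol, is smaller than that of partner A, 21.7 kcal/mol. Set against these stands an electronic interaction energy of -16.2 kcal/mol between the two distorted partners at the transition state at B3LYP-D3(BJ)/def2-SVP in the gas phase. The 21.7 kcal/mol of electronic energy to distort partner A, the 10.4 kcal/mol of electronic energy to distort partner B and the electronic interaction energy of -16.2 kcal/mol between them add up to the barrier of 15.9 kcal/mol in electronic energy above the separated molecules at B3LYP-D3(BJ)/def2-SVP in the gas phase.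

The continuum media come next. Going from the gas phase to a conductor-like polarizable continuum model of acetonitrile at B3LYP-D3(BJ)/def2-SVP, in electronic energy, moves the barrier, counted from the separated molecules, by 0.3 kcal/mol, which counts as about the same. With the other model of that solvent, going from the gas phase to the SMD (solvation model based on density) continuum model of acetonitrile at B3LYP-D3(BJ)/def2-SVP, in electronic energy, lowers the barrier, counted from the separated molecules, by 1.4 kcal/mol.

Now the height of the barrier in the gas phase across the methods. On the geometries optimised at B3LYP-D3(BJ)/def2-SVP, the saddle point's and those of the minima on both sides, the barrier in electronic energy with zero-point energy above the separated molecules in the gas phase comes to 16.7 kcal/mol at B3LYP-D3(BJ)/def2-SVP, 20.4 kcal/mol at B3LYP-D3(BJ)/def2-TZVP, 18.4 kcal/mol at M06-2X/6-31G(d), 21.8 kcal/mol at ωB97M-V/def2-TZVP and 21.7 kcal/mol at M06-2X/def2-TZVP. The blind forecast of 14.0 kcal/mol for the barrier in electronic energy with zero-point energy above the separated molecules at M06-2X/def2-TZVP//B3LYP-D3(BJ)/def2-SVP in the gas phase came out 7.7 kcal/mol too low.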